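Study notes, one step. The forecaster could see the structures, the bonds that change, the level and the medium; it could see no number of the calculation. Here is the step as drawn: `C[Si](C)(C)[C@@H:3]1[C:4](=O)[CH:6]=[C:8]1F>>C[Si](C)(C)/[CH:3]=[C:8](\F)[CH:6]=[C:4]=O`.

As drawn, from left to right, this step is an electrocyclic ring opening of a cyclobutenone to a vinylketene.

Reading the drawing first. The reactant is a four-membered ring. C3 carries the trimethylsilyl group and a hydrogen, C4 is the carbonyl carbon, C6 carries a hydrogen, and C8 carries the fluorine. C4-C3 breaks. C8-C3 rises to a double bond and C4-C6 rises to a double bond, while C6-C8 drops to a single bond. The product is an open chain, with the silyl group on C3, the fluorine on C8, and C4 at the end, double bonded to both C6 and oxygen.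

Now the forecaster's line of thought. The forecaster argued that the trimethylsilyl group would stabilise the new double bond at C3. It reasoned that the group would also ease its own outward rotation and lower the barrier somewhat. The fluorine on C8 should pull on electrons by induction, and the forecaster judged its net effect on the barrier to be small. The forecaster concluded with one firm figure for the barrier. For the geometry, the forecaster pictured the breaking bond as clearly stretched at the transition state but still partly bonded. The step was expected to release energy, and the forecaster concluded that the transition state would be early.

Time for the calculation, energies first. Unless something else is named, an energy here is a free energy (low modes after Grimme, 1 atm) at ωB97M-V/def2-TZVP on geometries from B3LYP-D3(BJ)/def2-SVP in the gas phase, and a barrier is counted from the minimum at the reactant end of the path. The ring opening has a barrier in free energy (low modes after Grimme, 1 atm) above the minimum at the reactant end of the path at ωB97M-V/def2-TZVP//B3LYP-D3(BJ)/def2-SVP in the gas phase that comes to 22.2 kcal/mol. The blind forecast of 27.0 kcal/mol for the barrier in free energy (low modes after Grimme, 1 atm) above the minimum at the reactant end of the path at ωB97M-V/def2-TZVP//B3LYP-D3(BJ)/def2-SVP in the gas phase came out 4.8 kcal/mol too high. Between `C[Si](C)(C)[C@@H]1C(=O)C=C1F` and `C[Si](C)(C)/C=C(\F)C=C=O` the calculation shows a reaction energy of -4.2 kcal/mol in free energy (low modes after Grimme, 1 atm) between the minima at the two ends of the path at ωB97M-V/def2-TZVP//B3LYP-D3(BJ)/def2-SVP in the gas phase.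

On to the breaking bond. The optimised structures have C4-C3 measuring 1.58 Å at the reactant end of the path and C4-C3 measuring 2.13 Å at the transition state. The forecast of 2.05 Å for C4-C3 came out 0.08 Å too short, which counts as a hit.

Next, the electronic description of the same path. The bond orders are of Wiberg's kind, in the IAO basis and the charges are IAO charges, at B3LYP-D3(BJ)/def2-SVP. The charges at the two ends of the breaking bond come first, with 0.39 e on C4 at the reactant end of the path and 0.42 e on C4 at the transition state. At the other end there is -0.46 e on C3 at the reactant end of the path and -0.56 e on C3 at the transition state.

Then the bonds that change. The optimised transition state has a C4-C3 bond order of 0.42, a C4-C6 bond order of 1.32 and a C8-C3 bond order of 1.29. Beside them stands a C6-C8 bond order of 1.38. C4-C3 has covered 57% of the way to its product bond order. Along the path the bonds change in one stage.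

That leaves the look of the transition state. The blind forecast that the transition state would be early does not hold: this is a central transition state.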